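`C[C:6](c1ccccc1)=[N+:8]=[N-:7].[CH:9]#[CH:2]>>C[C@:6]1(c2ccccc2)[N:8]=[N:7][CH:2]=[CH:9]1`

`CC(=O)[C:6](C)=[N+:8]=[N-:7].[CH:9]#[CH:2]>>CC(=O)[C@@:6]1(C)[N:8]=[N:7][CH:2]=[CH:9]1`

Read from left to right, both reactions drawn here are of one class: each is a 1,3-dipolar cycloaddition of a diazo compound to an alkyne.

One group separates the two structures: on C6 the phenyl member carries a phenyl ring, and the acetyl member carries an acetyl group, bonded to C6 through its carbonyl carbon. Everything else in the drawings is shared. C6 also bears a methyl group and belongs to the diazo unit, in which C6 is double-bonded to N8, N8 carries the formal positive charge and the terminal N7 carries the formal negative charge. The partner in both reactions is ethyne, whose two carbons, C9 and C2, each bear one hydrogen and are joined by a triple bond. In both reactions two bonds form: C6-C9 joins the diazo carbon to one alkyne carbon, and N7-C2 joins the terminal nitrogen to the other. No bond breaks outright. C6-N8 drops to a single bond, and C9-C2 is drawn double in the product. The phenyl ring or acetyl group stands directly on C6, an atom that gains a bond. Each product is a neutral ring of five atoms, C6, N8, N7, C2 and C9, with double bonds between N8 and N7 and between C2 and C9. In it, C6 is the saturated ring carbon, bonded to N8, C9, the methyl group and the group that varies.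

Each structure is the one optimised at B3LYP-D3(BJ)/def2-SVP, whatever the level of its energy; both members' barriers are counted from the separated molecules; all barriers here are electronic energies in the gas phase; which barrier is the lower is said only for gaps over 1.0 kcal/mol. At B3LYP-D3(BJ)/def2-SVP the calculation gives 11.6 kcal/mol for the phenyl member and 12.8 kcal/mol for the acetyl member; the gap is 1.2 kcal/mol, and the lower barrier is the phenyl member's. The barriers at ωB97M-V/def2-TZVP are 14.5 kcal/mol for the phenyl member and 16.0 kcal/mol for the acetyl member: the phenyl member has the lower one, by 1.5 kcal/mol. The phenyl member's barrier moves by +2.9 kcal/mol from B3LYP-D3(BJ)/def2-SVP to ωB97M-V/def2-TZVP, the acetyl member's by +3.2 kcal/mol; the gap, the acetyl member's barrier less the phenyl member's, goes from +1.2 kcal/mol to +1.5 kcal/mol: a move of 0.3 kcal/mol. For the 327 pairs counted in this class, which 313 reactions make up, the same change of level moves a barrier by 3.5 kcal/mol in the median and a pair's gap by 0.4 kcal/mol, sizes without sign; eight of ten gaps move by 1.1 kcal/mol or less; of the 226 pairs whose gap is called at B3LYP-D3(BJ)/def2-SVP, the order is kept at ωB97M-V/def2-TZVP by 209, turned round by 4 and too close to call for 13; this pair is one of those counted. If a further pair of this class is in question, the gap at B3LYP-D3(BJ)/def2-SVP stands for the gap at ωB97M-V/def2-TZVP, give or take 1.1 kcal/mol in eight cases of ten; against a gap's 0.4 kcal/mol, a barrier's own median move is 3.5 kcal/mol: twice as much or more; these numbers leave aside how near either level comes to the truth. Worked on this pair: a move of 0.3 kcal/mol, within the 1.1 kcal/mol that eight of ten keep; the order of the two holds, with the phenyl member the lower at B3LYP-D3(BJ)/def2-SVP as at ωB97M-V/def2-TZVP.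

How often such an estimate holds was counted on some computed cases of the class; for further cases it may hold less often.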